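Let us look at what is drawn before we touch any energy. On the left stands `COCc1ccc[n:3]c1`, whose ring nitrogen N3 carries no substituent, and both ring atoms beside N3 carry only hydrogen. The methoxymethyl arm stands on a ring carbon separated from N3 by one further ring carbon. Its partner is `C=C[CH2:9][Br:8]`, where C9 is a methylene carbon that bears Br8 and a vinyl group. Written out with labels, the step is `COCc1ccc[n:3]c1.C=C[CH2:9][Br:8]>>C=C[CH2:9][n+:3]1cccc(COC)c1.[Br-:8]`. N3-C9 forms and C9-Br8 breaks. Two neutral molecules go in, and a cation with its positive formal charge on nitrogen comes out beside a bromide anion.

The step drawn here, read from left to right, is a Menshutkin-type alkylation of an azine at nitrogen by an alkyl halide.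

What can we say with only these structures on the board? The forecaster reasoned that the methoxymethyl arm would leave the nucleophilicity of N3 close to that of an unsubstituted pyridine. The forecaster expected the double bond next to C9 to ease the displacement, and it reasoned that bromide would be a good leaving group. The forecaster concluded that the barrier should lie below that of a simple primary alkyl bromide with pyridine. The forecaster reasoned that the new nitrogen-carbon bond and the solvation of the ions would outweigh the lost carbon-bromine bond. It expected a negative reaction energy between the separated molecules of the two sides.

Now we want numbers, and we begin by agreeing on what they mean: energies are given in electronic energy at ωB97M-V/def2-TZVP//B3LYP-D3(BJ)/ma-def2-SVP (with p functions on hydrogen) in a conductor-like polarizable continuum model of acetonitrile, unless something else is named, and a barrier is counted from the separated molecules; the geometries were optimised in that medium too. How high is the saddle point, then? The calculation gives a barrier of 13.8 kcal/mol in electronic energy above the separated molecules at ωB97M-V/def2-TZVP//B3LYP-D3(BJ)/ma-def2-SVP (with p functions on hydrogen) in a conductor-like polarizable continuum model of acetonitrile. The blind forecast of 14.0 kcal/mol for the barrier in electronic energy above the separated molecules at ωB97M-V/def2-TZVP//B3LYP-D3(BJ)/ma-def2-SVP (with p functions on hydrogen) in a conductor-like polarizable continuum model of acetonitrile lies 0.2 kcal/mol over the calculated value and counts as a hit.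

That same saddle point can carry other numbers, so let us walk along the kinds of energy. With the zero-point term in place, we write down a barrier of 14.1 kcal/mol in electronic energy with zero-point energy above the separated molecules at ωB97M-V/def2-TZVP//B3LYP-D3(BJ)/ma-def2-SVP (with p functions on hydrogen) in a conductor-like polarizable continuum model of acetonitrile. Enthalpy is the next stop, with a barrier of 14.5 kcal/mol in enthalpy above the separated molecules at ωB97M-V/def2-TZVP//B3LYP-D3(BJ)/ma-def2-SVP (with p functions on hydrogen) in a conductor-like polarizable continuum model of acetonitrile. Then we come to free energy, where we have a barrier of 24.1 kcal/mol in free energy (harmonic, 1 atm) above the separated molecules at ωB97M-V/def2-TZVP//B3LYP-D3(BJ)/ma-def2-SVP (with p functions on hydrogen) in a conductor-like polarizable continuum model of acetonitrile. Turning to the treatment of the low modes, we arrive at a barrier of 26.1 kcal/mol in free energy (low modes after Grimme, 1 atm) above the separated molecules at ωB97M-V/def2-TZVP//B3LYP-D3(BJ)/ma-def2-SVP (with p functions on hydrogen) in a conductor-like polarizable continuum model of acetonitrile.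

One more choice remains on the board. The standard state of a free energy for dissolved molecules is the reference condition, a fixed pressure or a fixed concentration, to which every species is referred. Taking concentration as the reference, we note a barrier of 24.2 kcal/mol in free energy (low modes after Grimme, 1 M) above the separated molecules at ωB97M-V/def2-TZVP//B3LYP-D3(BJ)/ma-def2-SVP (with p functions on hydrogen) in a conductor-like polarizable continuum model of acetonitrile. Its harmonic partner is a barrier of 22.2 kcal/mol in free energy (harmonic, 1 M) above the separated molecules at ωB97M-V/def2-TZVP//B3LYP-D3(BJ)/ma-def2-SVP (with p functions on hydrogen) in a conductor-like polarizable continuum model of acetonitrile.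

So far, all our counts have started from the separated molecules. Let us move the zero. The reactant end of the path is a minimum of its own, the complex of the two partners. Starting there, the calculation has a barrier of 16.9 kcal/mol in electronic energy above the complex of the two partners at ωB97M-V/def2-TZVP//B3LYP-D3(BJ)/ma-def2-SVP (with p functions on hydrogen) in a conductor-like polarizable continuum model of acetonitrile. From that same complex, we also find a barrier of 17.0 kcal/mol in free energy (low modes after Grimme, 1 M) above the complex of the two partners at ωB97M-V/def2-TZVP//B3LYP-D3(BJ)/ma-def2-SVP (with p functions on hydrogen) in a conductor-like polarizable continuum model of acetonitrile. Counted from the complex of the two partners the barrier in electronic energy at B3LYP-D3(BJ)/ma-def2-SVP (with p functions on hydrogen) in a conductor-like polarizable continuum model of acetonitrile is 4.3 kcal/mol higher than counted from the separated molecules. One caution: in a basis of this size each partner borrows the other's basis functions once the two are close, which lowers the complex and the transition state by a few kcal/mol against the separated molecules (basis-set superposition).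

Where does the step lead?

The step has a -18.0 kcal/mol reaction energy in electronic energy between the separate, relaxed molecules of the two sides at ωB97M-V/def2-TZVP//B3LYP-D3(BJ)/ma-def2-SVP (with p functions on hydrogen) in a conductor-like polarizable continuum model of acetonitrile. The blind forecast of -10.0 kcal/mol for the reaction energy in electronic energy between the separate, relaxed molecules of the two sides at ωB97M-V/def2-TZVP//B3LYP-D3(BJ)/ma-def2-SVP (with p functions on hydrogen) in a conductor-like polarizable continuum model of acetonitrile lies 8.0 kcal/mol over the calculated value. The path has a -20.0 kcal/mol reaction energy in electronic energy between the minima at the two ends of the path at ωB97M-V/def2-TZVP//B3LYP-D3(BJ)/ma-def2-SVP (with p functions on hydrogen) in a conductor-like polarizable continuum model of acetonitrile. The path also has a -22.8 kcal/mol reaction energy in electronic energy between the minima at the two ends of the path at B3LYP-D3(BJ)/ma-def2-SVP (with p functions on hydrogen) in a conductor-like polarizable continuum model of acetonitrile.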